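The methoxy member is drawn as `CC/[CH:7]=[N+:6](/C)[CH2-:2].CO[C:4]#[CH:1]>>CC[C@H:7]1[N:6](C)[CH2:2][CH:1]=[C:4]1OC`, and the chloro member as `CC/[CH:7]=[N+:6](/C)[CH2-:2].Cl[C:4]#[CH:1]>>CC[C@@H:7]1[N:6](C)[CH2:2][CH:1]=[C:4]1Cl`. One class holds both reactions shown: taken from left to right as drawn, either one is a 1,3-dipolar cycloaddition of an azomethine ylide to an alkyne.

Both the methoxy member and the chloro member have the same molecule on the left-hand side, a chain of C2, N6 and C7: C2 is a methylene carbon with a formal negative charge, N6 bears a methyl group and a formal positive charge, and C7 bears an ethyl group and one hydrogen and is joined to N6 by a double bond. Its partner on the left-hand side is an alkyne with a triple bond between C4 and C1, and C1 carries one hydrogen. The right-hand side of each reaction is a single neutral molecule with a five-membered ring running through N6, C2, C1, C4 and C7. Two bonds are new there: C7-C4 and C2-C1 form. C7-N6 drops to a single bond, C4-C1 drops to a double bond, and the two formal charges are gone. The changed group is the one on C4: a methoxy group, bonded through its oxygen, in the methoxy member, and a chlorine atom in the chloro member. On the left-hand side it sits directly on the alkyne carbon C4, an atom whose bonds change. On the right-hand side it sits on that same atom, now a ring carbon bonded to C7 and doubly bonded to C1.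

The reaction energies compared are electronic ones, for the gas phase; two reaction energies within 1.0 kcal/mol of each other are too close to call; otherwise the more negative one is named as the lower; the structures of reactants and products were optimised once, at B3LYP-D3(BJ)/def2-SVP, and both levels use them; either member's reaction energy is a difference between the separate, relaxed molecules of the two sides: right-hand side less left-hand side. For the reaction energy at B3LYP-D3(BJ)/def2-SVP the calculation returns -96.1 kcal/mol for the methoxy member and -94.0 kcal/mol for the chloro member; the difference comes to 2.1 kcal/mol, and the lower value belongs to the methoxy member. The reaction energies at B3LYP-D3(BJ)/def2-TZVP are -87.4 kcal/mol (the methoxy member) and -85.7 kcal/mol (the chloro member); the difference comes to 1.7 kcal/mol, and the lower value belongs to the methoxy member. Subtracting the methoxy member's reaction energy from the chloro member's gives the energy of a formal exchange: the chloro member's reaction forwards, the methoxy member's backwards. Putting B3LYP-D3(BJ)/def2-TZVP in place of B3LYP-D3(BJ)/def2-SVP shifts the methoxy member's reaction energy by +8.7 kcal/mol and the chloro member's by +8.3 kcal/mol; the difference was +2.1 kcal/mol and becomes +1.7 kcal/mol: a change of 0.4 kcal/mol. For this class the count runs over 876 pairs, which draw on 582 reactions: signs aside, the median is 7.4 kcal/mol for a reaction energy's shift and 0.4 kcal/mol for a difference's change, and 0.9 kcal/mol bounds the change in eight pairs out of ten; for the 763 pairs that can be ranked at B3LYP-D3(BJ)/def2-SVP, the ranking at B3LYP-D3(BJ)/def2-TZVP is the same in 738, reversed in none and too close to call in 25; this pair was itself counted for the class. Looking ahead to the next pair of this class, carry the difference at B3LYP-D3(BJ)/def2-SVP over unchanged; eight times out of ten the difference at B3LYP-D3(BJ)/def2-TZVP lies within 0.9 kcal/mol of that; the ranking is kept in 738 of 763 ranked pairs; a difference changes by 0.4 kcal/mol in the median, a reaction energy on its own shifts by 7.4 kcal/mol: at least twice as much; the 0.9 kcal/mol reflects how the differences scatter, not how accurate either level is. This pair: a change of 0.4 kcal/mol in the difference, within the 0.9 kcal/mol that covers eight pairs in ten; and the methoxy member keeps the lower reaction energy from B3LYP-D3(BJ)/def2-SVP to B3LYP-D3(BJ)/def2-TZVP.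

How often such an estimate holds was counted on some computed cases of the class; for further cases it may hold less often.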